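`O=[C:7]=[CH:9]Br.Fc1ccc([CH:1]=[O:3])cc1>>O=[C:7]1[C@H:9](Br)[C@@H:1](c2ccc(F)cc2)[O:3]1`

`C[CH:9]=[C:7]=O.Fc1ccc([CH:1]=[O:3])cc1>>C[C@@H:9]1[C:7](=O)[O:3][C@H:1]1c1ccc(F)cc1`

The two reactions shown share their class: either one, taken from left to right as drawn, is a [2+2] cycloaddition of a ketene with a carbonyl compound to a beta-lactone.

Both reactions start from the same aldehyde, a benzaldehyde with fluorine para to the formyl group; its carbonyl carbon is C1 and its carbonyl oxygen is O3. On the left-hand side of each reaction that aldehyde meets a ketene, whose central carbon is C7 and whose end carbon, the one bearing a hydrogen, is C9. In the bromo member the ketene has a bromine atom on C9; in the methyl member it has a methyl group there. That is the one change between the two reactions. The right-hand side of each is a single molecule, a four-membered lactone ring carrying the fluorophenyl group. It has two bonds that the left-hand side lacks: C9-C1 forms between the ketene end carbon and the aldehyde carbon, and C7-O3 forms between the ketene central carbon and the aldehyde oxygen. C9-C7 drops to a single bond, and C1-O3 drops to a single bond. The changed group sits directly on C9 on both sides, an atom whose bonds change: on the left on the ketene end carbon, on the right on a ring carbon bonded to C7 and C1.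

The same structures, those optimised at B3LYP-D3(BJ)/def2-SVP, are used at both levels; both reaction energies are defined alike: the difference between the separate, relaxed molecules of the two sides, with the left-hand side subtracted; which member has the lower, that is the more negative, reaction energy is said only for differences above 1.0 kcal/mol; neither the kind of energy nor the medium changes: each number is an electronic reaction energy in the gas phase.

Taken at B3LYP-D3(BJ)/def2-SVP, the reaction energy is -30.9 kcal/mol in the bromo member's case and -28.9 kcal/mol in the methyl member's; the two differ by 2.0 kcal/mol, with the bromo member the lower.

The bromo member has a reaction energy of -32.7 kcal/mol at ωB97M-V/def2-TZVP, the methyl member one of -30.9 kcal/mol: the bromo member is lower in reaction energy by 1.8 kcal/mol.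

The difference, the methyl member's reaction energy less the bromo member's, is what a formal exchange would cost or give: the methyl member's reaction forwards together with the bromo member's backwards.

The bromo member's reaction energy shifts by -1.8 kcal/mol between B3LYP-D3(BJ)/def2-SVP and ωB97M-V/def2-TZVP; the methyl member's shifts by -2.0 kcal/mol; the difference reads +2.0 kcal/mol at B3LYP-D3(BJ)/def2-SVP and +1.8 kcal/mol at ωB97M-V/def2-TZVP and so changes by 0.2 kcal/mol.

For 461 pairs from 357 reactions of the class, one reaction energy shifts by 0.8 kcal/mol and a pair's difference by 0.4 kcal/mol (median sizes); in eight pairs out of ten the difference changes by 0.9 kcal/mol at most; a lower member can be named at B3LYP-D3(BJ)/def2-SVP in 393 pairs: at ωB97M-V/def2-TZVP the same member is lower in 382, the other in none, and the call is too close in 11; that count includes this pair.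

If the pair is a new one of this class, take the difference as it stands at B3LYP-D3(BJ)/def2-SVP and use that value at ωB97M-V/def2-TZVP: eight pairs out of ten stay within 0.9 kcal/mol; of the 393 ranked pairs the ranking survives in 382; for a single reaction energy the median shift is 0.8 kcal/mol, two times the difference's 0.4 kcal/mol or more; whether either level is right in itself, these counts do not say.

Held against that rule, this pair's difference changes by 0.2 kcal/mol, within the rule's 0.9 kcal/mol; the bromo member stays the lower member, at B3LYP-D3(BJ)/def2-SVP and at ωB97M-V/def2-TZVP.

How often such an estimate holds was counted on some computed cases of the class; for further cases it may hold less often.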